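Question: how high is the barrier for closing the three-membered ring in `C/[C:5](O)=[C:2](\C)[C:4]#[C:1]O`, how long is the new bond at the saddle point, and where on the path does that saddle point lie?

The forecaster reasoned that the step trades a conjugated enyne for a small ring bearing a divalent carbon. It reasoned that the hydroxyl group on C1 should help that divalent carbon, and it thought that this help would leave the step strongly uphill all the same. The forecaster expected the reverse ring opening to cost almost nothing. The forward barrier should therefore, in the forecaster's view, lie close to the reaction energy itself. The forecaster inferred that a saddle point standing just before such a product should look like the product. It expected the new bond to be substantially shortened there and the ring nearly formed.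

The drawn structures set the frame. In the labelled reaction `C/[C:2]([C:4]#[C:1]O)=[C:5](\C)O>>[H]/[O+]=[C-:1]\[C:4]1=[C:2](C)[C:5]1(C)O` the carbon C5 carries a methyl group and a hydroxyl group, C2 carries a methyl group, and C4 is the inner carbon of the triple bond, joined to C2. C5-C4 forms, so C5, C2 and C4 make up a ring of three atoms. C1-C4 drops to a single bond, C2-C4 rises to a double bond, C5-C2 drops to a single bond, and the bond from C1 to its oxygen rises to a double bond. The product `[H]/[O+]=[C-:1]\[C:4]1=[C:2](C)[C:5]1(C)O` keeps the hydroxyl group on C1, drawn with a positive formal charge on oxygen and a negative one on C1.

How far has the ring closed at the saddle point? The calculation gives C5-C4 at 1.87 Å at the transition state, and it gives C5-C4 at 1.57 Å at the product end of the path. For the bonding, by bond order is meant the Wiberg bond order in the IAO basis, by charge the IAO charge, at B3LYP-D3(BJ)/def2-SVP. The calculation then finds a bond order of 0.47 for C5-C4 at the transition state and a bond order of 1.13 for C5-C2. Along the chain it finds a bond order of 1.50 for C2-C4 and a bond order of 1.75 for C1-C4. By this count, C5-C4 has made 60% of its change in bond order. On the carbon that carries the ring hydroxyl group the calculation puts 0.20 e on C5 at the reactant end of the path and then 0.29 e on C5 at the transition state. As for the course of the path, the path has a single stage.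

Now the energies can be asked for. Throughout, the level is ωB97M-V/def2-TZVP//B3LYP-D3(BJ)/def2-SVP in the gas phase and the energies are given in electronic energy, unless something else is named; a barrier is counted from the minimum at the reactant end of the path. The calculation gives for the whole step a reaction energy of 46.0 kcal/mol in electronic energy between the minima at the two ends of the path at ωB97M-V/def2-TZVP//B3LYP-D3(BJ)/def2-SVP in the gas phase. For the climb, the three methods can be set side by side: the same saddle point gives a barrier in electronic energy above the minimum at the reactant end of the path in the gas phase of 57.2 kcal/mol at B3LYP-D3(BJ)/def2-SVP, 61.8 kcal/mol at M06-2X/def2-TZVP and 59.3 kcal/mol at ωB97M-V/def2-TZVP. At this last level the barrier lies further above the reaction energy than the forecaster expected, so the reverse ring opening costs more than was guessed.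

The verdicts go guess by guess. On the height of the climb: the blind forecast of 42.0 kcal/mol for the barrier in electronic energy above the minimum at the reactant end of the path at ωB97M-V/def2-TZVP//B3LYP-D3(BJ)/def2-SVP in the gas phase came out 17.3 kcal/mol too low. On the new bond: the blind forecast of 1.80 Å for C5-C4 at the transition state came out 0.07 Å too short, which counts as a hit. On the place of the saddle point along the path: the blind forecast that the transition state would be late holds: this is a late transition state.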